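Which bonds change in `[CH:3]#[N+:4][CH2-:1].CC(C)(C)[C:2]#[CH:5]>>CC(C)(C)[C:2]1=[CH:5][CH:3]=[N:4][CH2:1]1`, and how far does its barrier depend on the kind of calculation?

Two bonds have to be made, C3-C5 and C1-C2, and no bond is drawn as breaking. The step drawn here, read from left to right, is a 1,3-dipolar cycloaddition of a nitrile ylide to an alkyne. The nitrile ylide is a chain of three atoms: C3 carries one hydrogen and a triple bond to N4, N4 bears the positive charge, and C1 is a methylene end with the negative charge. The alkyne has one hydrogen on its terminal carbon C5 and a tert-butyl group on C2, and C5-C2 is its triple bond. The product `CC(C)(C)[C:2]1=[CH:5][CH:3]=[N:4][CH2:1]1` holds a new five-membered ring and no formal charges: C2 now bears C1, its tert-butyl group and a double bond to C5, while C3 bears C5, its hydrogen and a double bond to N4.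

On geometries from B3LYP-D3(BJ)/def2-SVP throughout: electronic energies in the gas phase, with barriers from the separated molecules. Between B3LYP-D3(BJ)/def2-SVP and B3LYP-D3(BJ)/def2-TZVP this step's barrier moves by +1.5 kcal/mol: from 8.9 kcal/mol to 10.4 kcal/mol. In its class 415 steps are computed alike, median move +1.6 kcal/mol; eight of ten moves range from +1.3 kcal/mol to +2.2 kcal/mol: this step lies inside that span. For a next step computed alike, put the B3LYP-D3(BJ)/def2-TZVP barrier at the B3LYP-D3(BJ)/def2-SVP barrier plus the class's median, allowance 0.6 kcal/mol: no fewer than eight of ten counted steps lay within the allowance. Left as it stands, this step's 8.9 kcal/mol at B3LYP-D3(BJ)/def2-SVP lies 1.5 kcal/mol from its barrier at B3LYP-D3(BJ)/def2-TZVP; the median puts the sum at 10.5 kcal/mol, a distance of 0.1 kcal/mol: within the allowance. The 415 steps counted include this step.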